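On the board we draw `C/[N+:5]([CH2-:3])=[CH:2]/[C:1](C)=[O:10]` beside bromoacetylene, `Br[C:8]#[CH:9]`. C2 carries an acetyl group, C3 is a bare methylene end, and bromine sits on C8. In the second member, `CC(C)/[CH:2]=[N+:5](/C)[CH2-:3]`, an isopropyl group stands on C2 in place of the acetyl group, and all else stays as it is. For the acetyl member we write the reaction as `C/[N+:5]([CH2-:3])=[CH:2]/[C:1](C)=[O:10].Br[C:8]#[CH:9]>>C[N:5]1[CH2:3][C:8](Br)=[CH:9][C@H:2]1[C:1](C)=[O:10]`. C2-C9 forms and C3-C8 forms, and the product ring holds five atoms: N5, C3, C8, C9 and C2. We have changed the group on an atom that gains a bond.

The forecaster reasoned that the acetyl group would pull charge out of the dipole into its oxygen. The forecaster expected that pull to lower the filled orbital and to make the dipole less willing to donate into the alkyne. The forecaster also argued that the acetyl group would stabilize the separated molecule and that this gain would be partly given up on the way to the transition state. The isopropyl group should raise that orbital slightly and should have no such stabilization to give up. The forecaster concluded that the isopropyl member would have the lower barrier, and it guessed a size for the gap.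

Energies are given in electronic energy at ωB97M-V/def2-TZVP//B3LYP-D3(BJ)/def2-SVP in the gas phase and a barrier is counted from the separated molecules, unless something else is named. The blind forecast that the isopropyl member would have the lower barrier holds: the barrier in electronic energy above the separated molecules at ωB97M-V/def2-TZVP//B3LYP-D3(BJ)/def2-SVP in the gas phase for the isopropyl member, -1.3 kcal/mol, is lower than that for the acetyl member, 5.1 kcal/mol. On the size of the gap, the blind forecast of 3.5 kcal/mol for the gap by which the isopropyl member would lie below the other, both barriers taken in electronic energy above the separated molecules at ωB97M-V/def2-TZVP//B3LYP-D3(BJ)/def2-SVP in the gas phase, came out 2.9 kcal/mol too small. Going from the acetyl member to the isopropyl member, the barrier in electronic energy above the separated molecules at ωB97M-V/def2-TZVP//B3LYP-D3(BJ)/def2-SVP in the gas phase of the isopropyl member lies 6.4 kcal/mol below that of the acetyl member. For comparison, the barrier in electronic energy above the separated molecules at B3LYP-D3(BJ)/def2-SVP in the gas phase for the isopropyl member, -3.7 kcal/mol, is lower than that for the acetyl member, 1.8 kcal/mol.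

Now we look at the two transition states. Our attention goes to C2-C9, the new bond at the carbon that bears the changed group. Here C2-C9 at the transition state of the acetyl member, 2.60 Å, is shorter than that bond at the transition state of the isopropyl member, 2.72 Å. For how far a bond has come, by bond order is meant the Wiberg bond order in the IAO basis, at B3LYP-D3(BJ)/def2-SVP. The share of its change in bond order that C2-C9 has made at the transition state of the isopropyl member, 11%, is smaller than that at the transition state of the acetyl member, 17%. Then comes C3-C8, the other new bond, between the methylene end and the carbon that bears bromine. In the calculation, C3-C8 at the transition state of the isopropyl member, 2.60 Å, is longer than that bond at the transition state of the acetyl member, 2.36 Å, and the share of its change in bond order that C3-C8 has made at the transition state of the acetyl member, 24%, is larger than that at the transition state of the isopropyl member, 13%.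

Next we set the two new bonds of each member beside each other. C2-C9 at the transition state of the acetyl member, 2.60 Å, is longer than C3-C8, 2.36 Å. C2-C9 at the transition state of the isopropyl member, 2.72 Å, is longer than C3-C8, 2.60 Å, and at the transition state of the isopropyl member, C3-C8 and C2-C9 are about equally far along. Along the path as a whole, the transition state is early in both members. At the product end, the reaction energy in electronic energy between the separate, relaxed molecules of the two sides at ωB97M-V/def2-TZVP//B3LYP-D3(BJ)/def2-SVP in the gas phase for the acetyl member, -78.1 kcal/mol, is higher than that for the isopropyl member, -94.9 kcal/mol.

Does the C3-C8 distance at the transition state go along with the barrier in this pair?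

In this pair the lower barrier in electronic energy above the separated molecules at ωB97M-V/def2-TZVP//B3LYP-D3(BJ)/def2-SVP in the gas phase goes with the longer C3-C8 distance at the transition state.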